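Let us start at the reactant end, with both molecules still whole. You have an alkoxide, `CC(C)(C)[O-:4]`, whose oxygen O4 carries the negative charge and hangs on a carbon bearing three methyl groups. Beside it is a primary bromide, `COC[CH2:2][Br:9]`, in which C2 is a methylene carbon holding Br9, with a methoxy-bearing methylene as its neighbour. Now look at the product side: `COC[CH2:2][O:4]C(C)(C)C` and `[Br-:9]`. What has to happen? Read it off the drawings. O4-C2 forms, which makes the ether. C2-Br9 breaks, and the negative charge ends on bromide. Two bonds change, both at the same carbon, and nothing else in either skeleton is touched.

That leaves you with questions worth asking. Where on the way does the transition state lie? How high is it? Does the path have one stage or several? And where do the atoms around C2 stand as you walk from one end to the other?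

Two conventions are needed for the walk. For the bonds, the bond orders are of Wiberg's kind, in the IAO basis. For the energies, what follows is electronic energy at B3LYP-D3(BJ)/ma-def2-SVP (with p functions on hydrogen) in a conductor-like polarizable continuum model of acetonitrile wherever nothing else is named, with each barrier counted from the complex of the two partners; the geometries were optimised in that medium too.

Now take your place near the reactant end and look at C2 with its two partners, the oxygen on one hand and the bromine on the other. What are the distances there? In the optimised path, 2% into the stretch of the path in which the bonds change, the electronic energy at B3LYP-D3(BJ)/ma-def2-SVP (with p functions on hydrogen) in a conductor-like polarizable continuum model of acetonitrile stands at 3.0 kcal/mol above the complex of the two partners; O4-C2 is 2.73 Å long (bond order 0.05), C2-Br9 is 2.02 Å long (0.89).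

Walk on and keep your eye on the energy until it reaches its top. Where is that? The calculation finds that the transition state comes at 36% of the stretch of the path in which the bonds change. And how is that position to be judged? Here judged by how far the bond changes have come, the transition state is early.

How high is the top? The path's own answer is a 6.3 kcal/mol barrier in electronic energy above the complex of the two partners at B3LYP-D3(BJ)/ma-def2-SVP (with p functions on hydrogen) in a conductor-like polarizable continuum model of acetonitrile. Energies recomputed on the same geometries yield an 8.4 kcal/mol barrier in electronic energy above the complex of the two partners at ωB97M-V/def2-TZVP//B3LYP-D3(BJ)/ma-def2-SVP (with p functions on hydrogen) in a conductor-like polarizable continuum model of acetonitrile.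

What about the shape of the journey? As for that, along the path the bonds change in one stage. You can also ask of each bond where its own midpoint lies. For the new bond, O4-C2 reaches half of its change at 56% of the stretch of the path in which the bonds change. For the bond to bromine, C2-Br9 reaches half of its change at 45% of that stretch.

Those two marks tell you where to stop next: past the top, in the region between them. Look again at the same three atoms, O4, C2 and Br9, and read both lengths and both bond orders side by side. At that stop, 52% into the stretch of the path in which the bonds change, the electronic energy at B3LYP-D3(BJ)/ma-def2-SVP (with p functions on hydrogen) in a conductor-like polarizable continuum model of acetonitrile stands at 3.6 kcal/mol above the complex of the two partners; O4-C2 is 2.16 Å long (bond order 0.43), C2-Br9 is 2.48 Å long (0.38).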